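The reacting atoms of this step belong to a three-membered ring: the epoxide `C#C[C@H:4]1[CH2:5][O:1]1` has O1, C4 and C5 as its ring atoms. An ethynyl group stands on C4, which also bears the hydrogen H4, so this ring carbon carries one ring oxygen, one ring carbon, one hydrogen and the alkyne substituent. C5 is the methylene end of the ring, with two hydrogens of its own and with no substituent. The step as drawn is `C#C[C@@H:4]1[O:1][CH2:5]1>>C#C[C-:4]=[O+:1][CH3:5]`. The steps of its class are taken from two public data sets and computed anew: those in which the same pattern of bonds between the same elements forms, breaks and changes in order.

The reaction has one reactant and one product, and both hold the same atoms. The reactant carries no formal charges. H4 passes from one ring carbon to the other: C4-H4 breaks and C5-H4 forms. C4-C5 breaks in the same step, and the three-membered ring opens between its two carbons. O1 and C5 stay linked as drawn, while C4-O1 rises to a double bond. Two bonds break, then, and one forms, with a fourth bond changing its order. The ethynyl group takes no part in these changes as drawn: its carbons bear no labels, and its triple bond stands on both sides of the arrow. At the saddle point, three of the four named atoms form a ring, and a bond that changes lies outside that ring. The product `C#C[C-:4]=[O+:1][CH3:5]` is an open chain, in which C5 is a methyl group on O1, O1 bears a formal positive charge, and C4 bears a formal negative charge beside the ethynyl group.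

Electronic energies in the gas phase, barriers from the minimum at the reactant end of the path; both levels on geometries from B3LYP-D3(BJ)/def2-SVP. -1.6 kcal/mol: by so much this step's barrier moves from M06-2X/def2-TZVP, 76.6 kcal/mol, to ωB97M-V/def2-TZVP, 75.0 kcal/mol. In its class, 223 steps computed alike, the same change comes to -0.8 kcal/mol in the median and to between -2.2 kcal/mol and -0.2 kcal/mol in eight of ten: this step lies inside that span. A next step of this class computed alike: its barrier at M06-2X/def2-TZVP plus the class's median, give or take 1.4 kcal/mol, is what to expect at ωB97M-V/def2-TZVP: it held in eight of ten or more of these steps. For this step too the sum came within the allowance: 75.8 kcal/mol, 0.8 kcal/mol from its barrier at ωB97M-V/def2-TZVP; without the median added the miss is 1.6 kcal/mol; this step is itself among the 223 steps counted.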